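The reaction is drawn as `CC(C)/[CH:4]=[S+:9]/[O-:6].Brc1ccc([CH:7]=[CH2:2])cc1>>CC(C)[C@@H:4]1[S:9][O:6][C@@H:7](c2ccc(Br)cc2)[CH2:2]1`, and the groups on its reacting atoms can be read directly from that line. The sulfine `CC(C)/[CH:4]=[S+:9]/[O-:6]` bears one hydrogen and an isopropyl group at C4, and the branching carbon of that group, with its two methyl groups, stands next to C4. The remaining neighbour of C4 is S9, joined to it by a drawn double bond. S9 carries a formal positive charge, and the single-bonded O6 carries a formal negative charge and no further substituent. The alkene `[CH2:2]=[CH:7]c1ccc(Br)cc1` has two unlike ends: C7 bears one hydrogen and a benzene ring, while C2 is a methylene end with two hydrogens. That benzene ring carries a bromine atom para to C7, on the ring carbon opposite the one bonded to C7.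

The step drawn here, read from left to right, is a 1,3-dipolar cycloaddition of a sulfine (a thiocarbonyl oxide) to an alkene.

Three atoms of the sulfine enter the new ring, C4, S9 and O6, with S9 in the middle, and the two alkene atoms C2 and C7 join them. Two bonds form. C4-C2 joins the carbon bearing the isopropyl group to the methylene end, and O6-C7 joins the oxygen to the carbon bearing the bromophenyl group. C4-S9 drops to a single bond, and C2-C7 drops to a single bond. S9-O6 is drawn single on both sides of the arrow, and the formal charges on S9 and O6 are gone from the drawn product. The product `CC(C)[C@H:4]1[CH2:2][C@H:7](c2ccc(Br)cc2)[O:6][S:9]1` is a saturated five-membered ring of one sulfur, one oxygen and three carbon atoms. Going round it, the sequence runs S9, O6, C7, C2, C4 and back to S9, with the methylene carbon C2 between the two substituted carbons. The isopropyl group remains on C4, next to S9, and the bromophenyl group remains on C7, next to O6. C4 and C7 each hold four different groups in the product, and both are drawn with a defined configuration. At the saddle point the reacting atoms form a ring of five atoms, and the arrangement is exo.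

A bond's progress is the share made of its change in Wiberg bond order from end to end of the path; the energies, electronic, in the gas phase, at B3LYP-D3(BJ)/def2-SVP, count from the complex of the two partners. The step has a barrier of 16.7 kcal/mol and a reaction energy of -32.4 kcal/mol. At the saddle point C4-C2 measures 2.09 Å (bond order 0.46) and O6-C7 measures 2.41 Å (bond order 0.22). 35%: so far, on the mean, the two forming bonds have come at the saddle point; over 299 steps of the class, computed alike, the median is 37%, and the middle eight tenths run from 33% to 39%: this step lies inside that span. Halved at the median of their reaction energies, -30.6 kcal/mol, these steps show a median of 36% at the saddle points of the more downhill half and of 38% in the other half: in this class the bonds have come less far at the saddle points of the more downhill steps; this step is of the more downhill half. Beside two other classes computed alike, from the most downhill on, each with its median reaction energy and the median of how far the bonds have come at its saddle points: 120 steps of the kind a 1,3-dipolar cycloaddition of an azomethine imine to an alkene: -37.5 kcal/mol, 31%; this step's own class, 299 steps: -30.6 kcal/mol, 37%; 509 steps of the kind a Cope rearrangement: -2.0 kcal/mol, 49%. In this step's class the bonds have come within 4 points of the class's median in eight of ten or more of the steps: so much to allow for on a next step of the class; less far the more downhill that next step is. A basis as small as def2-SVP describes oxidised sulfur poorly. On the same geometries the more reliable ωB97M-V/def2-TZVP gives this step a barrier of 24.7 kcal/mol and a reaction energy of -27.3 kcal/mol. At ωB97M-V/def2-TZVP the median reaction energy for this step's class would be about -27 kcal/mol in place of -30.6 kcal/mol.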